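How high is the barrier when a copper hydride adds across the terminal alkene of a substituted allyl ether? The drawing gives the step from its first form to its last: `[CuH:1]<-1(<-[CH:3](=[CH2:2]1)CO[C@]1(C2=NCCN2)Oc2ccccc2OC1)<-[C:4]1N(c2c(C)cc(cc2C)C)C=CN1c1c(cc(C)cc1C)C>>[Cu:1]([C@@H:3](CO[C@]1(C2=NCCN2)Oc2c(cccc2)OC1)[CH3:2])<-[C:4]1N(C=CN1c1c(C)cc(cc1C)C)c1c(C)cc(C)cc1C`

The step is the shift of a hydride from copper to the end carbon of a bound alkene. At the outset, Cu1 holds three partners: the hydrogen H1, the alkene C3=C2 side-on, and the carbene carbon C4. At the start Cu1 holds a dimesityl imidazolylidene carbene. C4 sits in a five-membered ring between two nitrogens, and each nitrogen bears an aryl group. C2 is a terminal methylene carbon. C3 carries a side chain that runs through an ether oxygen to a six-membered ring with two oxygens. That ring is fused to a benzene ring, and its substituted carbon also bears a five-membered ring with two nitrogens. This far end of the molecule appears unchanged on both sides of the step.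

By the drawing, C2-H1 forms, and Cu1-H1 and Cu1-C2 break. At the finish, Cu1 is bonded to C3 and C4, and C2 has become a methyl carbon.

The drawing leaves several matters open. Which alkene carbon takes H1, and which keeps the copper? The drawing fixed the direction of addition, the calculation did not find it, and the direction with Cu1 on C2 is not told here. Might some other part of the molecule react instead? No other reactive group of the molecule was examined. What spin state applies? The complex was taken as a singlet throughout.

The source of both geometries and energies is the neural network potential OrbMol v2; OrbMol v2 approximates ωB97M-V/def2-TZVPD, and a small network taught at this level on like steps corrected geometries and energies alike.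

The shape of the top follows from the atoms around the moving hydrogen. Cu1-H1 goes from 1.56 Å at the outset to 1.60 Å at the top. C2-H1 is 1.58 Å at the top. Cu1-C2 is 2.00 Å at the outset and 2.03 Å at the top. Within the alkene, at the outset C3-C2 is 1.39 Å, at the top 1.45 Å. On the carbene side, at the top Cu1-C4 stands at 1.91 Å. No bond lengths are given for the end, as too few were checked.

Barriers are counted from the starting form, as gas-phase electronic energy. The step carries a barrier of 11.0 kcal/mol. The barrier is that of a single initial conformer. The end lies 22.4 kcal/mol below the start, and the profile gives a barrier of 33.4 kcal/mol for the way back. The electronic energies hold no zero-point energy, while a hydrogen moves in this step.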